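Can you take me through these two reactions, from the drawings to what the calculation says about each?

Gladly; start from the drawings, the first reaction `C=[C:6]([C:3]#N)[CH:13](N)[NH:2]N>>C=[C:6]=[CH:13]N.N#[C:3][NH:2]N` and the second reaction `[CH:8](=[O:9])[CH2:4][CH2:12][NH2:14]>>[O+:9]#[C-:8].[CH2:4]=[CH2:12].[NH3:14]`.

Take the first reaction and read its left side atom by atom. What goes in is `C=[C:6]([C:3]#N)[CH:13](N)[NH:2]N`. Its centre is C6, which carries a methylene end through a double bond, a cyano group through C3, and a link to C13. C13 bears an amino group and N2, and N2 is joined to a further nitrogen, the end of a hydrazine unit. Hydrogens sit on the methylene end, on C13, on the amino group, on N2 and on the terminal nitrogen; the cyano group has none.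

Now look to the right side. Out come `C=[C:6]=[CH:13]N`, in which C6 stands between two double bonds and C13 keeps the amino group, and `N#[C:3][NH:2]N`, in which the cyano group sits on N2. Four bonds change. N2-C3 forms. C6-C3 breaks. C13-N2 breaks. C13-C6 rises to a double bond.

Follow the atoms and the picture is plain. The cyano group travels from carbon to nitrogen: C3 leaves C6 and lands on N2, and N2 parts from C13. Count the bonds at C13 too: at the start it holds the amino group, N2, C6 and a hydrogen; at the end it holds the amino group, a hydrogen and C6 through a double bond. Every hydrogen stays on the atom that holds it at the start. In the calculation, the reacting atoms N2, C3, C6 and C13 form a ring of four atoms at the transition state.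

Each barrier is counted from the minimum at the reactant end of the path; all stand at ωB97M-V/def2-TZVP on geometries from B3LYP-D3(BJ)/def2-SVP in the gas phase. A frequency calculation at B3LYP-D3(BJ)/def2-SVP gives the zero-point and thermal terms; the temperature is 298.15 K. The first reaction's barrier in kcal/mol: electronic energy 68.6; with zero-point energy 66.4; enthalpy 66.4; free energy (harmonic, 1 atm) 66.3; free energy (low modes after Grimme, 1 M) 66.4.

The second reaction starts from `[NH2:14][CH2:12][CH2:4][CH:8]=[O:9]`, a chain of three carbons with an aldehyde group at one end and an amino group on the carbon at the other. Walk along it from the oxygen: O9 is double-bonded to C8, C8 carries H8 and is joined to C4, C4 is joined to C12, and C12 carries N14. Hydrogens sit on C8, on the methylene carbons C4 and C12, and on N14.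

On the right stand `[C-:8]#[O+:9]`, carbon monoxide, drawn with a positive oxygen and a negative carbon; `[CH2:4]=[CH2:12]`, ethylene; and `[NH3:14]`, ammonia. Here the list of changes is a long one. C4-C8 breaks, C12-N14 breaks and C8-H8 breaks. N14-H8 forms. C12-C4 rises to a double bond, and C8-O9 rises to a triple bond.

Again follow the atoms. C8 starts with bonds to O9, H8 and C4, and at the end it is bound to O9 alone. H8 travels from C8 to N14, and N14 trades C12 for H8. The two methylene carbons stay joined and leave as ethylene. In the calculation, five of the six named atoms form a ring at the transition state, and a bond that changes lies outside it.

The barrier of the second reaction, kind by kind, in kcal/mol: 69.3 (electronic energy), 66.0 (with zero-point energy), 66.2 (enthalpy), 65.8 (free energy, harmonic, 1 atm), 65.8 (free energy, low modes after Grimme, 1 M). A move of the standard state from 1 atm to 1 M changes neither free-energy barrier: one species goes in and one saddle point comes out in each reaction. What is left of the last step once the standard state is set aside, +0.1 in the first reaction and 0.0 kcal/mol in the second, is the low modes' treatment after Grimme.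

Go back to the two drawings and lay them next to each other. Both reactions cut a link between carbon and nitrogen, both give a nitrogen a new partner, and both end with a new double bond between carbons. What arrives at the nitrogen is a cyano group in the first reaction and a hydrogen in the second reaction. The first reaction carries four nitrogens, the second reaction one nitrogen and one oxygen. In the first reaction the methylene double bond and the cyano triple bond carry through as drawn; in the second reaction the carbon-oxygen double bond of the aldehyde group becomes the triple bond of carbon monoxide. Read across the two drawings, one or more of the bonds that form or break in the second reaction end at a hydrogen atom, in the first reaction none does; both start from one molecule and end as more than one; the two are paired because their electronic barriers lie within 5.0 kcal/mol, their heavy atoms within three, they share no molecule and are not of one class. The two barriers lie within 1.0 kcal/mol of each other at both ends of the series, in electronic energy and in free energy (low modes after Grimme, 1 M). Step by step, the first reaction's barrier less the second's changes by +1.1 with zero-point energy, by -0.2 on the way to enthalpy, by +0.3 on the way to free energy and by +0.1 kcal/mol in the last step: together +1.3 kcal/mol, from -0.7 kcal/mol in electronic energy to +0.6 kcal/mol in free energy (low modes after Grimme, 1 M); a plus raises the first reaction's barrier against the second's. Of the four steps zero-point energy moves the gap most; that step leads in 81 of every 100 pairs of this kind (a hydrogen at the changing bonds in one reaction alone; both from one molecule to more than one) chosen as this one is, computed alike, in which one step leads at all. Zero-point energy shifts the second reaction's barrier by -3.3 and the first reaction's by -2.2 kcal/mol; the lower of the two steps is the second reaction's.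

In the aldehyde of the second reaction, C8-H8 breaks at the carbonyl end of the chain, on the carbon that also carries O9. As drawn, the first reaction starts with eight bonds to hydrogen, the second with seven. Above 2,500 cm-1 the first reaction has eight modes in the reactant and eight at the saddle point, the second seven and six; in both the first count equals the number of bonds to hydrogen atoms; in the second reaction one bond to hydrogen breaks, C8-H8, and one such mode is missing at the saddle point; in the first reaction none breaks and none is missing. The modes above 2,500 cm-1 move the first reaction's barrier by +0.2 and the second's by -3.6 kcal/mol: the second reaction's part is the lower; all other modes together move the first's by -2.4 and the second's by +0.3 kcal/mol. As in 82 of 100 pairs of this kind, the reaction with a hydrogen among the atoms whose bonds form or break has the lower zero-point step; this share is counted over all pairs of the kind, and asks only which zero-point step is the lower. The modes above 2,500 cm-1 are the stretches of the bonds to hydrogen; in the second reaction the hydrogen whose bond breaks has no such stretch at the saddle point, and that stretch's zero-point energy comes off the barrier; all other modes together close again 2.7 kcal/mol of the gap of 3.8 kcal/mol that the modes above 2,500 cm-1 put between the two zero-point steps.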